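`CN(C)C(=O)[C@H:3]1[CH2:9][O:8][C:7]1=O`

C3-C7 and C9-O8 are the bonds that break in `CN(C)C(=O)[C@H:3]1[CH2:9][O:8][C:7]1=O>>CN(C)C(=O)[CH:3]=[CH2:9].O=[C:7]=[O:8]`. The step drawn here, read from left to right, is a loss of carbon dioxide from a beta-lactone ([2+2] cycloreversion to an alkene). The reactant, `CN(C)C(=O)[C@H]1COC1=O`, is a single molecule built on a four-membered ring. In its labelled form, `CN(C)C(=O)[C@H:3]1[CH2:9][O:8][C:7]1=O`, C7 is the carbonyl carbon of the ring, and it carries a doubly bonded oxygen outside the ring. O8 is the ring oxygen, held by single bonds to C7 and to C9. C9 is a methylene carbon with two hydrogens. C3 is a ring carbon with one hydrogen and the dimethylamide group, and it is the stereocentre of the drawing. The product side holds two molecules. The first, `CN(C)C(=O)[CH:3]=[CH2:9]`, is an alkene with the dimethylamide group on C3 and a terminal methylene group at C9. The second, `O=[C:7]=[O:8]`, is carbon dioxide, which takes up C7, O8 and the carbonyl oxygen of the ring. No pair of atoms that stood apart in the reactant is joined on the product side. C3-C9 rises to a double bond, and this is the alkene link of the amide product. O8-C7 rises to a double bond, which gives C7 two double bonds to oxygen. C3 carries no stereo mark on the product side. For both reaction energies the reactant side's energy is taken off the product side's: a difference between the separate, relaxed molecules of the two sides; throughout this class one molecule becomes two; geometries, harmonic frequencies and energies are all computed at B3LYP-D3(BJ)/def2-SVP in the gas phase; free energies are for ideal gases at 298.15 K, each species at 1 atm. This step has an electronic reaction energy of -8.5 kcal/mol; in free energy it stands at -23.4 kcal/mol: a correction of -14.9 kcal/mol. One molecule ends as two, so vibration has turned into free motion: the entropy term alone comes to -12.6 kcal/mol; the rest of the correction, -2.3 kcal/mol, is zero-point energy and thermal enthalpy. Leaving the class aside and counting all 8,144 computed steps in which one molecule becomes two, none larger than 24 non-hydrogen atoms, the correction has a median of -15.1 kcal/mol, and four in five lie between -17.1 kcal/mol and -13.3 kcal/mol; for a step whose class is not counted, that gives: electronic reaction energy less 15.1 kcal/mol, margin 2.0 kcal/mol. The margin is too narrow for some kinds of splitting, though, which take off about 18 kcal/mol. For the 172 steps counted in this class alone the correction has a median of -13.4 kcal/mol and spans -14.3 kcal/mol to -13.1 kcal/mol in four cases of five; this step lies under that range. With the class known, take 13.4 kcal/mol off a further step's electronic reaction energy to get the one in free energy, with a margin of 0.9 kcal/mol, as far as that range reaches from the median; what the margin covers is the correction's spread, not the error of a reaction energy. This step by the coarser rule: -23.6 kcal/mol, against -23.4 kcal/mol from the calculation, a gap of 0.2 kcal/mol, inside that rule's margin of 2.0 kcal/mol. The class's rule on this step: -8.5 kcal/mol less 13.4 kcal/mol gives -21.9 kcal/mol, 1.5 kcal/mol from the computed -23.4 kcal/mol, outside the class's margin of 0.9 kcal/mol; here the coarser rule comes nearer.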